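`[CH2:9]=[S+:4][O-:3].CN(C)C(=O)[C:2]#[CH:5]`

Which bonds change when the two molecules of this step combine, and what stands at the reacting atoms?

The ring of atoms in which the bonds change holds five members, C9, S4, O3, C2 and C5, and the reaction as drawn is `[CH2:9]=[S+:4][O-:3].CN(C)C(=O)[C:2]#[CH:5]>>CN(C)C(=O)[C:2]1=[CH:5][CH2:9][S:4][O:3]1`. As drawn, from left to right, this step is a 1,3-dipolar cycloaddition of a sulfine (a thiocarbonyl oxide) to an alkyne.

The sulfine is `[CH2:9]=[S+:4][O-:3]`: a methylene carbon, C9, is double-bonded to S4, and S4 is singly bonded to O3, with a formal positive charge on S4 and a formal negative charge on O3. The alkyne is `[CH:5]#[C:2]C(=O)N(C)C`: C2 and C5 share the triple bond, C5 is the end that bears hydrogen, and C2 bears the dimethylamide group through its carbonyl carbon. The product side holds one neutral molecule, `CN(C)C(=O)[C:2]1=[CH:5][CH2:9][S:4][O:3]1`, with a five-membered ring. Two bonds are new there: C9-C5 joins the methylene carbon to the hydrogen-bearing end of the alkyne, and O3-C2 joins the oxygen to the carbon that bears the amide. No bond breaks as drawn. C9-S4 drops to a single bond. C5-C2, a triple bond in the alkyne, is a double bond in the ring. The formal charges on S4 and O3 are gone from the product.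

The geometries, the harmonic frequencies and the energies all come from one level, B3LYP-D3(BJ)/def2-SVP in the gas phase; both reaction energies are taken between the separate, relaxed molecules of the two sides, the reactant side's energy being taken off the product side's; throughout this class two molecules become one. A correction of +4.7 kcal/mol leads from this step's reaction energy of -66.3 kcal/mol in electronic energy to -61.6 kcal/mol with zero-point energy. The correction is a change in zero-point energy, the energy that every vibration keeps even at absolute zero: where two molecules join, part of their translation and rotation turns into new vibrations, which add to the product side's zero-point energy. Over 22,029 computed steps of every class in which two molecules become one (up to 28 non-hydrogen atoms), the median correction is +4.5 kcal/mol, four in five from +3.4 kcal/mol to +5.6 kcal/mol; for a similar step of a class not counted here: add 4.5 kcal/mol to its electronic reaction energy; margin 1.1 kcal/mol. That count is mostly of cycloadditions, though, and a whole class of any kind can lie outside its margin. The 679 steps counted for this class have their median correction at +4.3 kcal/mol, and four in five of the corrections lie between +3.8 kcal/mol and +4.8 kcal/mol; the step told here stands inside that range. To estimate the reaction energy with zero-point energy of a further step of this class, add 4.3 kcal/mol to its electronic reaction energy and allow 0.5 kcal/mol, as far as that range reaches from the median; a margin here is on the correction alone, not on the reaction energy's own accuracy. This step by the coarser rule: -61.8 kcal/mol, against -61.6 kcal/mol from the calculation, a gap of 0.2 kcal/mol, inside that rule's margin of 1.1 kcal/mol. With the class known, -66.3 kcal/mol plus 4.3 kcal/mol comes to -62.0 kcal/mol, which leaves 0.4 kcal/mol to the computed -61.6 kcal/mol, inside the class's margin of 0.5 kcal/mol; here the coarser rule comes nearer. The def2-SVP basis is too small for the bonds of oxidised sulfur. With the geometries unchanged, a better level, ωB97M-V/def2-TZVP, gives this step an electronic reaction energy of -52.5 kcal/mol.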